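`C/C(CC#N)=[C:7]1\[CH2:1][C:2](=O)[O:4]1`

The bonds to watch are C1-C7 and C2-O4, in this reaction as drawn: `C/C(CC#N)=[C:7]1\[CH2:1][C:2](=O)[O:4]1>>CC(CC#N)=[C:7]=[O:4].O=[C:2]=[CH2:1]`. As drawn, from left to right, this step is a [2+2] cycloreversion of a 4-alkylidene beta-lactone to two ketenes. On the left stands one molecule, `C/C(CC#N)=[C:7]1\[CH2:1][C:2](=O)[O:4]1`, with a four-membered ring of three carbons and one oxygen. Its ring atoms run C7, C1, C2, O4, and O4 is bonded to both C2 and C7. C1 is a methylene carbon carrying two hydrogens. C2 is the carbonyl carbon of the lactone, with a doubly bonded oxygen outside the ring. C7 carries no hydrogen; an exocyclic double bond joins it to a carbon bearing a methyl group and a cyanomethyl group. On the right stand two separate molecules. The substituted ketene `CC(=[C:7]=[O:4])CC#N` has C7 bonded to O4 by a double bond and, by a second double bond, to the carbon with the methyl and cyanomethyl groups. The unsubstituted ketene `[CH2:1]=[C:2]=O` has C2 double-bonded to the methylene carbon C1 and to its carbonyl oxygen. On the product side C1-C7 and C2-O4 are gone. No new pair of atoms is joined. C1-C2 rises to a double bond, and O4-C7 rises to a double bond. Both levels are run on one set of geometries, from B3LYP-D3(BJ)/def2-SVP; the comparison is of electronic energies in the gas phase; a reaction energy is the difference between the separate, relaxed molecules of the two sides. At M06-2X/def2-TZVP this step's reaction energy is 30.7 kcal/mol; at ωB97M-V/def2-TZVP it is 31.9 kcal/mol; that is a shift of +1.2 kcal/mol. In this class, with 54 steps counted, the median shift is +1.3 kcal/mol and eight of ten fall between +0.9 kcal/mol and +2.4 kcal/mol; this step, one of those counted, lies inside that span. With a further step of this class in hand, its reaction energy at M06-2X/def2-TZVP plus 1.3 kcal/mol stands for the one at ωB97M-V/def2-TZVP, allowing 1.1 kcal/mol (how far the span above reaches from its median); the margin is on the shift between the two levels alone, not on how accurate either level is. For this step the rule yields 30.7 kcal/mol plus 1.3 kcal/mol, that is 32.0 kcal/mol, against 31.9 kcal/mol at ωB97M-V/def2-TZVP; 0.1 kcal/mol apart, inside the margin.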